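For the step `CN1C[C@@H](c2c(F)ccc(N(C[CH:1]=[CH2:8])C(=O)c3ccc(C#N)cn3)[c:3]2)N=C(N)C(C)(C)S1(=O)=O>>CN1C[C@@H](c2c(F)ccc3[c:3]2[CH2:8][CH:1]CN3C(=O)c2ccc(C#N)cn2)N=C(N)C(C)(C)S1(=O)=O`, how far apart are C8 and C3 at the saddle, and how large is the barrier?

The change drawn is an attack of an aryl radical on an allyl group that makes a six-membered ring.

The answer begins with the drawn reactant. C3 is the ring carbon that carries the unpaired electron. One neighbour of C3 bears the amide nitrogen, and the other bears the ring with the sulfonyl group. A fluorine sits on the ring carbon beyond that second neighbour. The amide nitrogen also bears the allyl group, in which C1 is doubly bonded to the terminal methylene carbon C8, and a carbonyl group joined to a pyridine ring with a cyano group.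

The drawn product gives the changes. One bond forms, C8-C3, and none breaks. C8-C1 drops to a single bond, and the unpaired electron stands on C1 in the product. The new ring runs from C3 through C8, C1 and a methylene carbon to the amide nitrogen and the carbon bearing it.

How long are the new bond and C8-C1 in the transition structure? The drawn double bond appears as C8-C1 at 1.32 Å in the path's first minimum. The computation shows C8-C3 at 2.26 Å in the transition state and C8-C1 at 1.35 Å at the saddle. The same two bonds come to C8-C3 at 1.52 Å at the path's product end and C8-C1 at 1.50 Å at the product end.

Now the energies. For these, counting starts at the minimum on the reactant side, in gas-phase electronic energy. The source of energies and coordinates is the neural network potential OrbMol v2. How high is the climb? This step has a barrier of 9.2 kcal/mol. Where does the step finish? Its balance is a reaction energy that comes to -26.9 kcal/mol from one end of the path to the other. The barrier comes from one starting conformer. The potential stands in for ωB97M-V/def2-TZVPD.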